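In `C/[CH:7]=[CH:8]\N` the double bond C8-C7 carries an amino group on C8 and a methyl group on C7. In `C[C:5](=O)[NH2:9]` the carbonyl carbon C5 holds a methyl group, the oxygen and the amino nitrogen N9.

What has to change to reach `C[C:5](=O)[CH:8](N)[CH:7](C)[NH2:9]`? In the product the acetyl carbon C5 sits on C8 and the nitrogen N9 sits on C7. The bond C5-N9 breaks. The bonds C5-C8 and N9-C7 are the two new bonds. The bond C8-C7 drops to a single bond. The amide is thus split across the alkene, one part going to each carbon.

Which atoms take part at the saddle point? C5, C8, C7 and N9 are the reacting atoms, and at the transition state they form a ring of four atoms.

Where do the structures come from? The saddle point and the minima on both sides were optimised at B3LYP-D3(BJ)/def2-SVP in the gas phase, and each of the other levels is a single point on those geometries.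

How is the barrier counted? Throughout, barriers are counted from the separated molecules; unless something else is named they are given in electronic energy, in the gas phase, at B3LYP-D3(BJ)/def2-SVP.

How high is the barrier at the level of the geometries? The calculation finds a barrier in electronic energy above the separated molecules at B3LYP-D3(BJ)/def2-SVP in the gas phase that comes to 51.8 kcal/mol.

What does the same level give when the dispersion term is left out? The single points yield a barrier in electronic energy above the separated molecules at B3LYP/def2-SVP//B3LYP-D3(BJ)/def2-SVP in the gas phase that comes to 58.6 kcal/mol.

What comes out at the next level? Here the step has a barrier in electronic energy above the separated molecules at M06-2X/def2-TZVP//B3LYP-D3(BJ)/def2-SVP in the gas phase that comes to 56.2 kcal/mol.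

And at the remaining level? The computed value is a barrier in electronic energy above the separated molecules at ωB97M-V/def2-TZVP//B3LYP-D3(BJ)/def2-SVP in the gas phase that comes to 54.9 kcal/mol.

What is the part of the dispersion term in the barrier? For this saddle point, at B3LYP-D3(BJ)/def2-SVP, in electronic energy, the D3(BJ) dispersion term lowers the barrier, counted from the separated molecules, by 6.8 kcal/mol.

How do the other two levels stand against the level of the geometries? For one of them, going from B3LYP-D3(BJ)/def2-SVP to M06-2X/def2-TZVP//B3LYP-D3(BJ)/def2-SVP, in electronic energy in the gas phase, raises the barrier, counted from the separated molecules, by 4.4 kcal/mol.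

For the other, going from B3LYP-D3(BJ)/def2-SVP to ωB97M-V/def2-TZVP//B3LYP-D3(BJ)/def2-SVP, in electronic energy in the gas phase, raises the barrier, counted from the separated molecules, by 3.1 kcal/mol.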